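Notes for later, atoms before energies. `C[C-:11]=[N+:10]=[C:13](N)[C:8](C)=[CH2:5]>>C[C:11]1=[N:10][C:13](N)=[C:8](C)[CH2:5]1` is the first reaction. C11 is a carbon with a formal negative charge; it bears a methyl group and is drawn with a double bond to N10. N10 is a nitrogen with a formal positive charge and two double bonds, one to C11 and one to C13, and nothing else on it. C13 bears an amino group and is singly bonded to C8. C8 bears a methyl group and a double bond to C5, which is a terminal methylene carbon. Read along the chain, the five labelled atoms run C11, N10, C13, C8, C5, with the charged carbon at one end and the methylene at the other.

What changes: C5-C11 forms, and that joins the two ends of the chain. C5-C8 drops to a single bond, C13-C8 rises to a double bond, C13-N10 drops to a single bond. The double bond between the methyl-bearing carbon and the nitrogen is drawn double on both sides of the arrow. No bond breaks. The product is a five-membered ring holding one nitrogen, with two double bonds in the ring and an amino group and two methyl groups on it. Both formal charges of the open chain are gone in it.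

`C/C=[N+:12](/N)[C:6](=[CH2:9])[CH2-:3]>>[CH2:9]=[C:6]=[CH2:3].C/C=[N:12]/N` is the second reaction. N12 is a nitrogen with a formal positive charge; it has a double bond to a carbon that bears a methyl group and a hydrogen, a single bond to an amino group, and a single bond to C6. C6 is a carbon with no hydrogen on it, drawn with a double bond to the methylene C9 and a single bond to C3. C3 is a methylene carbon with a formal negative charge.

What changes: N12-C6 breaks, and C3-C6 rises to a double bond. C9 is drawn doubly bonded to C6 on both sides of the arrow. No bond forms. The three-carbon part leaves as allene, `[CH2:9]=[C:6]=[CH2:3]`, with C6 in the middle carrying two double bonds. The nitrogen part is left as `C/C=[N:12]/N`, the hydrazone of acetaldehyde, where N12 now has a double bond to carbon, a single bond to the amino nitrogen, and no charge.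

Alike, read off the drawings: each starting molecule is an open chain, neutral overall, with one positive nitrogen and one negative carbon. Each has an amino group, a terminal methylene in a carbon-carbon double bond, and a methyl group on a carbon that is doubly bonded to the positive nitrogen. Each ends with uncharged atoms throughout. In each the negative carbon is among the atoms that change their bonding.

Different: in the first reaction the positive nitrogen sits between two double bonds and the amino group is on carbon; in the second reaction the positive nitrogen has one double bond and the amino group is on that nitrogen. In the first reaction the negative carbon is bonded to the nitrogen directly; in the second reaction a carbon stands between them. The first reaction makes a carbon-carbon bond and closes a ring. The second reaction breaks a carbon-nitrogen bond and ends with two separate molecules.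

Now the bookkeeping on molecule count and on hydrogen. The second reaction turns one molecule into two, the first reaction one into one; in neither is a hydrogen among the atoms whose bonds form or break.

How high is each barrier, and what happens to it on the way from electronic energy to free energy? Each barrier is counted from the minimum at the reactant end of the path; all stand at ωB97M-V/def2-TZVP on geometries from B3LYP-D3(BJ)/def2-SVP in the gas phase. The frequencies at B3LYP-D3(BJ)/def2-SVP give the zero-point and thermal terms; the temperature is 298.15 K. From electronic energy to free energy, the first reaction's barrier in kcal/mol reads 6.4, 6.0 (zero-point energy added), 5.4 (enthalpy), 7.2 (free energy, harmonic, 1 atm), 6.7 (free energy, low modes after Grimme, 1 M). For the second reaction, in kcal/mol: 3.4 in electronic energy, 2.2 with zero-point energy, 2.2 as an enthalpy, 2.0 as a free energy (harmonic, 1 atm), 2.0 as a free energy (low modes after Grimme, 1 M).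

What does zero-point energy do to each barrier? In the calculation, zero-point energy shifts the second reaction's barrier by -1.2 kcal/mol and the first reaction's by -0.4 kcal/mol; 0.8 kcal/mol lies between the two steps, and the lower one is the second reaction's. Which single step counts for the largest move in each? Computed, the step that moves the barrier most is the entropy term in the first reaction (+1.8 kcal/mol) and zero-point energy in the second (-1.2 kcal/mol). Next, the step from enthalpy to free energy: going from enthalpy to free energy (harmonic, 1 atm) moves the first reaction's barrier by +1.8 kcal/mol and the second reaction's by -0.2 kcal/mol: the first reaction's step is the higher by 2.0 kcal/mol. Then the change of standard state. From 1 atm to 1 M neither free-energy barrier moves: in each reaction one species becomes one saddle point. Where does that leave the two barriers against each other? The calculation finds that in electronic energy the first reaction's barrier is the higher by 3.0 kcal/mol, in free energy (low modes after Grimme, 1 M) by 4.7 kcal/mol: the gap has grown by 1.7 kcal/mol. How does the zero-point step of this pair stand among pairs of its kind? Here the zero-point step is the lower for the reaction whose molecule ends as more, as in 66 of 100 pairs of this kind.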